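Which groups sit on the reacting atoms of `COC[N:3]=[N+:9]=[N-:7].CC(=O)N[C:4](C)=[CH2:1]>>COC[N:3]1[N:9]=[N:7][C@@:4](C)(NC(C)=O)[CH2:1]1`? N3 carries a methoxymethyl group and stands at one end of the azide, N9 is its middle atom and N7 its terminal atom. C4 bears a methyl group and an acetamido group, and C1 is a methylene end.

What must change? N3-C1 and N7-C4 form, while C1-C4 and N3-N9 each drop to a single bond. The product holds a five-membered ring.

The step drawn here, read from left to right, is a 1,3-dipolar cycloaddition of an azide to an alkene.

How hard should this ring closure be? The forecaster reasoned that the amide nitrogen would push density toward C1. It mistakenly expected the polarization of the alkene to be reasonably matched to the azide, whereas this orientation joins the two nucleophilic ends, C1 and N3. The bending of the azide at N9 was expected to be the main cost. The forecaster thought that the new fully substituted centre at C4 and the loss of conjugation between the amide nitrogen and the alkene would raise the barrier somewhat.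

How much energy should the closure release? The forecaster reasoned that two new sigma bonds would replace one pi bond of the alkene and one pi component of the azide. It expected a strongly favourable balance from a ring of no serious cost. It thought that the new centre and the lost conjugation would take some of that back.

How high is the barrier, then? Unless the sentence names something else, read every energy as electronic energy at ωB97M-V/def2-TZVP on geometries from B3LYP-D3(BJ)/def2-SVP in the gas phase and every barrier as measured from the complex of the two partners. The calculation finds a 27.2 kcal/mol barrier at ωB97M-V/def2-TZVP//B3LYP-D3(BJ)/def2-SVP in the gas phase, in electronic energy, above the complex of the two partners. The blind forecast of 23.0 kcal/mol for the barrier in electronic energy above the complex of the two partners at ωB97M-V/def2-TZVP//B3LYP-D3(BJ)/def2-SVP in the gas phase came out 4.2 kcal/mol too low.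

What becomes of that figure as the kind of energy changes? Zero-point energy comes first, with a 27.6 kcal/mol barrier at ωB97M-V/def2-TZVP//B3LYP-D3(BJ)/def2-SVP in the gas phase, in electronic energy with zero-point energy, above the complex of the two partners. Enthalpy comes next, at a 26.3 kcal/mol barrier at ωB97M-V/def2-TZVP//B3LYP-D3(BJ)/def2-SVP in the gas phase, in enthalpy, above the complex of the two partners. Free energy then stands at a 31.0 kcal/mol barrier at ωB97M-V/def2-TZVP//B3LYP-D3(BJ)/def2-SVP in the gas phase, in free energy (harmonic, 1 atm), above the complex of the two partners. Its low-mode treatment gives a 29.5 kcal/mol barrier at ωB97M-V/def2-TZVP//B3LYP-D3(BJ)/def2-SVP in the gas phase, in free energy (low modes after Grimme, 1 atm), above the complex of the two partners. The standard state of a free energy says at which reference pressure or concentration each species is taken to stand. With the other standard state, the harmonic treatment gives a 31.0 kcal/mol barrier at ωB97M-V/def2-TZVP//B3LYP-D3(BJ)/def2-SVP in the gas phase, in free energy (harmonic, 1 M), above the complex of the two partners. The low-mode treatment there gives a 29.5 kcal/mol barrier at ωB97M-V/def2-TZVP//B3LYP-D3(BJ)/def2-SVP in the gas phase, in free energy (low modes after Grimme, 1 M), above the complex of the two partners.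

What do other levels make of the same structures? Level after level on the same structures (the saddle point and the minima on both sides, from B3LYP-D3(BJ)/def2-SVP), the barrier in electronic energy above the complex of the two partners in the gas phase reads 21.9 kcal/mol at B3LYP-D3(BJ)/def2-SVP, 23.4 kcal/mol at B3LYP/6-31G(d), 25.9 kcal/mol at ωB97X-D/6-311+G(d,p), 28.4 kcal/mol at ωB97X-D/def2-TZVP and 27.2 kcal/mol at ωB97M-V/def2-TZVP. Each can also be set against the level that made the geometries. With B3LYP-D3(BJ)/def2-SVP as the reference, B3LYP/6-31G(d)//B3LYP-D3(BJ)/def2-SVP gives a barrier, counted from the complex of the two partners, that is 1.5 kcal/mol higher, in electronic energy in the gas phase. Then, with B3LYP-D3(BJ)/def2-SVP as the reference, ωB97X-D/6-311+G(d,p)//B3LYP-D3(BJ)/def2-SVP gives a barrier, counted from the complex of the two partners, that is 4.0 kcal/mol higher, in electronic energy in the gas phase. Finally, with B3LYP-D3(BJ)/def2-SVP as the reference, ωB97X-D/def2-TZVP//B3LYP-D3(BJ)/def2-SVP gives a barrier, counted from the complex of the two partners, that is 6.5 kcal/mol higher, in electronic energy in the gas phase.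

Where does the step lead? The path ends at a -19.1 kcal/mol reaction energy at B3LYP-D3(BJ)/def2-SVP in the gas phase, in electronic energy, between the minima at the two ends of the path. The step reaches a -24.8 kcal/mol reaction energy at ωB97M-V/def2-TZVP//B3LYP-D3(BJ)/def2-SVP in the gas phase, in electronic energy, between the minima at the two ends of the path. The blind forecast of -30.0 kcal/mol for the reaction energy in electronic energy between the minima at the two ends of the path at ωB97M-V/def2-TZVP//B3LYP-D3(BJ)/def2-SVP in the gas phase came out 5.2 kcal/mol too low.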